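Beside the moving bond lie a carbonyl oxygen and an imidazole ring on the carbon side, and a hydrogen and a hydroxyl-bearing benzene ring on the nitrogen side: `[NH:1]([C:3](=[O:6])[c:8]1c([nH]c[n:5]1)C(=O)N1CCOCC1)[c:2]1c(cccc1)[OH:7]`. Read off the labels, C3 carries O6 and the imidazole carbon C8, whose ring neighbour is the nitrogen N5. N1 carries H1 and the ring carbon C2, and H7 belongs to the hydroxyl on the ring carbon beside C2. The neighbouring imidazole carbon holds a morpholine amide, away from the moving part. The motion is a rotation about the carbon-nitrogen bond of an N-aryl amide. The bond that turns is C3-N1, and the task is to follow the groups on N1 as they travel around it. The neural network potential OrbMol v2 gave coordinates and energies.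

The forecaster had the structures, the kind of step and a remark on the starting form, and no number. It read the start as the unusual form of this secondary amide, with the aryl ring across from O6 and crowded against the imidazole carbon side, H1 pointing at O6 to no use, and only a wide hydrogen-bonded loop from H7 to N5 as compensation. The end it took for the normal arrangement, with C2 on the side of O6, H7 free to bond to O6, H1 turned toward N5 in a tight contact and the aryl ring lying almost flat in conjugation with the amide. It placed this end clearly lower, adding the gain of a plain anilide to the better hydrogen bonds and reduced strain, and setting against them the loss of the hydroxyl contact of the start. At the saddle it saw the nitrogen lone pair leaving the pi system of the carbonyl, a resonance already weakened by the aryl ring competing for that pair and by an imidazole-conjugated carbonyl being a weaker acceptor. It took the barrier of a normal form, counted from the lower end, subtracted the gap to this higher start, and added a little for the hydrogen bond of the start, which had to stretch or break. For the axis it pictured C3-N1 stretching to almost a single bond, with N1 pyramidal at the saddle.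

Turning to the calculation, H1 and C2 trade places: H1 is on the side of O6 in the first minimum, C2 in the second minimum. The scale is gas-phase electronic energy, from the starting form, save where noted. The path crosses a saddle point 12.2 kcal/mol above the start in electronic energy. The path was followed from one starting conformer. The same path carries a free energy barrier of 12.0 kcal/mol at 298 K and one atmosphere (Grimme's treatment of low modes) and a return barrier of 15.6 kcal/mol in electronic energy. The second minimum sits 3.4 kcal/mol below the first in electronic energy. In free energy at 298 K the end lies at -3.5 kcal/mol against the start.

The geometry follows step by step. C3-N1 is 1.36 Å in the first minimum, 1.44 Å at the saddle point and 1.36 Å in the second minimum. C3-O6 is 1.22 Å in the first minimum, 1.21 Å in the transition structure and 1.22 Å in the second minimum. The total of the bond angles around N1 moves from 356° through about 335° at the saddle to 359°. At the transition state the torsion O6-C3-N1-H1 comes to 72°; it is about 0° in the first minimum and about 175° in the second minimum. At the saddle point the dihedral angle O6-C3-N1-C2 comes to -56°; it is about -155° in the first minimum and about 5° in the second minimum. At the transition state both groups on N1 lean toward O6, one on each face of the carbonyl plane. The contacts at the imidazole nitrogen come next. H7···N5 runs from 2.0 Å in the first minimum to 2.1 Å in the transition structure and to 3.8 Å in the second minimum. At the transition state H1···N5 is 3.4 Å; it is 3.8 Å in the first minimum and 2.2 Å in the second minimum. A turn about C3-C8 comes with the motion. At the transition state the twist about C3-C8 (zero when flat) comes to about 20°; it is about 50° in the first minimum and about 5° in the second minimum. Just one of the two ways over the top was computed.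

Scoring the forecast needs a caution about the reference figures. OrbMol v2 approximates ωB97M-V with def2-TZVPD. With that stated, the verdicts follow. For the barrier in electronic energy the forecast was 14.0 kcal/mol, 1.8 kcal/mol too high. The guess of -7.0 kcal/mol for end minus start in electronic energy lay 3.6 kcal/mol too low. The forecast of 1.44 Å for the axis at the transition state met the computed value.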